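What is the barrier of the step `O=[c:2]1[o:1][n:4][c:9](-[c:7]2ccccc2Cc2ccccc2)[o:3]1>>O=[C:2]=[O:1].c1ccc(Cc2cccc[c:7]2[N:4]=[C:9]=[O:3])cc1` in two kinds of calculation, and what is to be allowed for on a next step of its class? The step drawn here, read from left to right, is a loss of carbon dioxide from a dioxazolone to an isocyanate (the Lossen type).

Four bonds have to be made or broken: C7-N4 forms, while C7-C9, N4-O1 and C2-O3 break. Two more bonds change their order: C9-O3 rises to a double bond, and O1-C2 rises to a double bond.

The reactant is built on a five-membered ring of C2, O1, N4, C9 and O3, which holds one nitrogen and two oxygens beside its two carbons. C2 stands between O1 and O3 and carries a third oxygen, unlabelled, as a carbonyl group. O1 is bonded to N4, N4 is joined to C9 by a double bond, and C9 closes the ring through O3. N4 carries no substituent and no hydrogen. The one substituent on the ring stands on C9: a benzene ring, attached through C7. The ring carbon next to C7 bears a benzyl group, a methylene bridge to an unsubstituted phenyl ring, and this part of the molecule stays as drawn on both sides of the arrow.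

On the right, the five-membered ring is gone and there are two molecules. The aryl group now stands on N4, which is double-bonded to C9, and C9 is double-bonded to O3: this is the new isocyanate group. C2 now bears only O1 and the carbonyl oxygen, as carbon dioxide.

The geometries come from B3LYP-D3(BJ)/def2-SVP; the barriers, electronic energies in the gas phase, count from the reactant at its lowest located minimum. From B3LYP-D3(BJ)/def2-SVP to ωB97M-V/def2-TZVP this step's barrier goes from 38.3 kcal/mol to 42.7 kcal/mol: by +4.4 kcal/mol. Eight of ten of the 132 steps of its class computed alike show a move between +2.7 kcal/mol and +4.7 kcal/mol, with a median of +3.4 kcal/mol: this step lies inside that span. The barrier at B3LYP-D3(BJ)/def2-SVP with the class's median added came within 1.3 kcal/mol of the barrier at ωB97M-V/def2-TZVP in eight of ten or more of these steps: allow for as much on a next step of the class. Held against this step: the sum, 41.7 kcal/mol, lies 1.0 kcal/mol from the barrier at ωB97M-V/def2-TZVP, 42.7 kcal/mol: inside the allowance.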